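In `COC(=O)[C:3]1=[C:5](Cl)[CH2:7][C:8](=O)[O:4][CH2:6]1>>COC(=O)[C:3]([C:5](Cl)=[CH2:7])=[CH2:6].O=[C:8]=[O:4]` two bonds must be broken, C7-C8 and C6-O4, and no bond forms between atoms that were apart in the reactant. The reactant is a cyclic ester with six ring atoms, one of them oxygen, and one carbon-carbon double bond in the ring. That double bond joins C3 and C5. C3 carries the methyl ester group and C5 carries a chlorine atom, and each of these two carbons has a methylene neighbour in the ring: C6 next to C3, C7 next to C5. C6 is bonded to the ring oxygen O4, and C7 is bonded to the carbonyl carbon C8, which bears O4 and a carbonyl oxygen. In the carbon framework, C3-C6 rises to a double bond, C5-C7 rises to a double bond, and C3-C5 drops to a single bond. O4-C8 rises to a double bond, and C8 leaves with both its oxygens as carbon dioxide. The open-chain product is a diene with C6 and C7 as its methylene ends. The ring is lost, and one molecule becomes two.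

45 reactions that we have computed ourselves make up a card (the numbers of one class's reactions, counted together) of this reaction's class: each is, as drawn, a retro-hetero-Diels-Alder loss of carbon dioxide from a 3,6-dihydro-2-pyranone to a diene; these reactions all start from a 3,6-dihydro-2-pyranone with groups at positions 4 and 5, neither of them an aryl or hetaryl group; in all they have 9 to 12 non-hydrogen atoms. All energies here are electronic, at ωB97M-V/def2-TZVP//B3LYP-D3(BJ)/def2-SVP in the gas phase, and a barrier is measured from the minimum at the reactant end of the path. With 45.3 kcal/mol as their median, eight of ten of the card's barriers fall between 36.4 kcal/mol and 50.5 kcal/mol. As an estimate for a member left out, the median of the others has a mean absolute error of 3.3 kcal/mol; for 58% of the members it lies within two kcal/mol. For this reaction, left out of the count, the card says 45.3 kcal/mol. This reaction's calculated barrier is 46.0 kcal/mol. The range of eight in ten of the card's barriers has this one inside it. The estimate missed by 0.7 kcal/mol, too low; that is smaller than the card's mean error of 3.3 kcal/mol. At the saddle point, for C7-C8 eight of ten of the card's reactions have 1.69 Å to 1.80 Å, the card estimates 1.75 Å, and the calculation gives 1.83 Å; for C6-O4 eight of ten of the card's reactions have 2.14 Å to 2.22 Å, the card estimates 2.19 Å, and the calculation gives 2.16 Å.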